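`Fc1cccc([C:10]2=[C:5](Cl)[C:4](=[O:3])[C:9](=[O:8])[O:6]2)c1>>[O+:8]#[C-:9].Fc1cccc([C:10](=[O:6])[C:5](Cl)=[C:4]=[O:3])c1`

`CC(C)[C:10]1=[C:5](Cl)[C:4](=[O:3])[C:9](=[O:8])[O:6]1>>CC(C)[C:10]([C:5](Cl)=[C:4]=[O:3])=[O:6].[C-:9]#[O+:8]`

Each of the two reactions drawn here, read from left to right, is a loss of carbon monoxide from a furan-2,3-dione to an alpha-oxoketene.

The 3-fluorophenyl member and the isopropyl member share one ring of five atoms, four of carbon and one of oxygen. Read round that ring, O6 is bonded to C9, which carries the carbonyl oxygen O8; C9 is bonded to C4, which carries the carbonyl oxygen O3; C4 is bonded to C5, which bears chlorine; C5 is double-bonded to C10; and C10 is bonded back to O6. In both reactions two bonds break, O6-C9 and C9-C4, and no pair of atoms that stands apart in the reactant becomes bonded. C9 departs with O8, and the ring is opened. Of the bonds that remain, O6-C10 rises to a double bond, C4-C5 rises to a double bond, C9-O8 rises to a triple bond, and C5-C10 drops to a single bond.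

The one group that is changed sits on C10: a 3-fluorophenyl ring in the 3-fluorophenyl member, an isopropyl group in the isopropyl member. C10 stands in neither breaking bond; it is the neighbour of O6, one end of O6-C9. In the aryl ring, the fluorine stands meta to the carbon attached to C10. The products are carbon monoxide and an alpha-oxoketene, in which C10 is the ketone carbon, still bearing the changed group, and C4 is the ketene carbon.

For either member a barrier is the height above the reactant at its lowest located minimum; one set of geometries, from B3LYP-D3(BJ)/def2-SVP, serves both kinds of energy, and the harmonic frequencies come from there too; at 1.0 kcal/mol or less a gap counts as too close to call; all barriers here come from one level, B3LYP-D3(BJ)/def2-SVP, in the gas phase; to get the zero-point-corrected energy, the harmonic vibrations' zero-point energy is added to the electronic energy.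

In electronic energy the calculation gives 35.1 kcal/mol for the 3-fluorophenyl member and 30.7 kcal/mol for the isopropyl member, a gap of 4.4 kcal/mol with the isopropyl member as the lower.

The 3-fluorophenyl member's barrier stands at 32.1 kcal/mol and the isopropyl member's at 27.9 kcal/mol in the zero-point-corrected energy; between the two lies a gap of 4.2 kcal/mol, the isopropyl member being the lower.

The change from electronic energy to the zero-point-corrected energy moves the 3-fluorophenyl member's barrier by -3.0 kcal/mol and the isopropyl member's by -2.8 kcal/mol; the gap, the isopropyl member's barrier less the 3-fluorophenyl member's, goes from -4.4 kcal/mol to -4.2 kcal/mol: a move of 0.2 kcal/mol.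

Across 345 counted pairs of 238 reactions in this class, a gap moves by 0.1 kcal/mol in the median where a barrier moves by 2.8 kcal/mol (sizes alone), and by 0.2 kcal/mol or less in eight pairs of ten; counted over the 196 pairs whose gap is called in electronic energy: the same order in the zero-point-corrected energy in 191, the other order in none, too close to call in 5; this pair is among those counted.

Where a further pair of the class comes in, the gap in the zero-point-corrected energy is usually found within 0.2 kcal/mol of the gap in electronic energy; a single barrier is another matter: its median move, 2.8 kcal/mol, is at least twice the gap's, 0.1 kcal/mol; how true the harmonic treatment is lies outside these numbers.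

This pair's gap moves by 0.2 kcal/mol, within the allowance of 0.2 kcal/mol; the pair's order holds: the isopropyl member has the lower barrier in electronic energy and in the zero-point-corrected energy.

How often such an estimate holds was counted on some computed cases of the class; for further cases it may hold less often.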